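`CC(C)C[CH2:4][CH2:9][N+:1](C)(C)[O-:2]>>CC(C)C[CH:4]=[CH2:9].C[N:1](C)[OH:2]`

`C[N+:1](C)([O-:2])[CH2:9][CH2:4]C(=O)C(F)(F)F>>C[N:1](C)[OH:2].O=C(C(F)(F)F)[CH:4]=[CH2:9]`

Read from left to right, both reactions drawn here are of one class: each is a Cope elimination.

Same in both: the reacting core. N1 carries two methyl groups, the oxygen O2 and the methylene carbon C9; N1 has the formal positive charge, O2 the formal negative one. C9 is bonded to C4, and C4 carries the hydrogen H4. Each starting molecule is an open-chain amine oxide. Bond changes, alike for both members: H4-O2 forms, H4-C4 breaks, C9-N1 breaks, and C4-C9 rises to a double bond. The one difference is the group on C4. In the isobutyl member it is an isobutyl group, a saturated branched chain bonded to C4 through its methylene carbon. In the trifluoroacetyl member it is a trifluoroacetyl group, bonded to C4 through its carbonyl carbon, which also carries the trifluoromethyl group. In both members, then, the group sits directly on a reacting atom. Products: both reactions give the same hydroxylamine, with a neutral N1 carrying its two methyl groups and O2 bonded to the former H4. The other product is a terminal alkene with C9 as its methylene end: the isobutyl member gives one with the isobutyl group on C4, the trifluoroacetyl member a vinyl ketone with the trifluoroacetyl group on C4.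

Two barriers that lie 1.0 kcal/mol or less apart count as too close to call; the zero of both barriers is the reactant at its lowest located minimum; both kinds of energy are computed on one set of geometries, optimised at B3LYP-D3(BJ)/def2-SVP, with the harmonic frequencies from there; every barrier below is computed at B3LYP-D3(BJ)/def2-SVP in the gas phase; a free energy here means 298.15 K and an ideal gas at 1 atm for every molecule.

In electronic energy the barrier is 18.9 kcal/mol for the isobutyl member and 9.3 kcal/mol for the trifluoroacetyl member, a gap of 9.6 kcal/mol with the trifluoroacetyl member as the lower.

The isobutyl member's barrier stands at 14.9 kcal/mol and the trifluoroacetyl member's at 4.3 kcal/mol in free energy, a gap of 10.6 kcal/mol with the trifluoroacetyl member as the lower.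

The isobutyl member's barrier moves by -4.0 kcal/mol from electronic energy to free energy, the trifluoroacetyl member's by -5.0 kcal/mol; the gap between the two, counted as the trifluoroacetyl member's barrier less the isobutyl member's, changes from -9.6 kcal/mol to -10.6 kcal/mol, by 1.0 kcal/mol.

Over 65 counted pairs, made of 82 reactions of this class, the same change of the kind of energy moves a barrier by 4.5 kcal/mol in the median and a pair's gap by 0.9 kcal/mol, sizes without sign; eight of ten gaps move by 1.5 kcal/mol or less; taken over the 57 pairs whose gap is called in electronic energy: the same order in free energy in 46, the other order in none, too close to call in 11; this pair is among those counted.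

With a further pair of the class in view, the estimate of the gap in free energy is the gap in electronic energy, to within 1.5 kcal/mol in eight cases of ten; against a gap's 0.9 kcal/mol, a barrier's own median move is 4.5 kcal/mol: twice as much or more; how true the harmonic treatment is lies outside these numbers.

This pair's gap moves by 1.0 kcal/mol, within the allowance of 1.5 kcal/mol; and the order stands: the lower barrier is the trifluoroacetyl member's in electronic energy and in free energy.

How often such an estimate holds was counted on some computed cases of the class; for further cases it may hold less often.

Outside that comparison, on the same geometries, the more reliable ωB97M-V/def2-TZVP gives electronic barriers of 28.8 kcal/mol for the isobutyl member and 11.8 kcal/mol for the trifluoroacetyl member.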